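The first partner, `COC(=O)C[N+:5](=[CH2:2])[O-:3]`, carries a formal positive charge on N5 and a formal negative charge on O3. N5 is joined by a double bond to the methylene carbon C2, which bears only hydrogens, and by a single bond to a methylene group that leads on to a methyl ester. The second partner, `COC[C:7]#[CH:4]`, is a terminal alkyne. C4 bears the hydrogen, and C7 bears a methylene group that carries a methoxy group.

The product `COC[C:7]1=[CH:4][CH2:2][N:5](CC(=O)OC)[O:3]1` is a ring made of O3, C7, C4, C2 and N5. Reading the two sides against each other, C2-C4 forms and O3-C7 forms. C2-N5 drops to a single bond, and the triple bond between C4 and C7 is drawn as a double bond in the product. The formal charges on N5 and O3 are gone. The ester arm stays on N5 and the methoxymethyl arm stays on C7, so neither side chain takes part in the list of changing bonds. At the transition state the reacting atoms form a ring of five atoms.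

Several things are open. Does the path have an intermediate, or does it go through in one sweep? Where on the path does the transition state lie? How long are the two new bonds there, and how high is the barrier?

On the course of the reaction, the path runs in one stage.

To speak of how far a bond has come, a convention is needed: charges are IAO charges and bond orders are Wiberg bond orders in the IAO basis. For the energies, the level is B3LYP-D3(BJ)/def2-SVP in the gas phase and the energies are given in electronic energy, unless something else is named; a barrier is counted from the complex of the two partners.

Where is the top of the path? In the calculation, the transition state lies at 38% of the stretch of the path in which the bonds change, and judged by how far the bond changes have come, the transition state is early.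

What do the two ends of the alkyne see at that place? The things to look at are the distance from C2 to C4 and the distance from O3 to C7, each with its bond order. The optimised path shows that at 38% of the stretch of the path in which the bonds change the electronic energy at B3LYP-D3(BJ)/def2-SVP in the gas phase is 11.8 kcal/mol above the complex of the two partners, with C2-C4 at 2.17 Å (bond order 0.35), O3-C7 at 2.19 Å (0.27).

How high is the barrier, then? The geometry's own level yields a barrier in electronic energy above the complex of the two partners at B3LYP-D3(BJ)/def2-SVP in the gas phase that comes to 11.8 kcal/mol. A single-point energy on the same geometry yields a barrier in electronic energy above the complex of the two partners at ωB97M-V/def2-TZVP//B3LYP-D3(BJ)/def2-SVP in the gas phase that comes to 14.8 kcal/mol.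

At which place does each new bond pass the middle of its change? For the carbon-carbon bond, C2-C4 reaches half of its change at 47% of the stretch of the path in which the bonds change. For the oxygen-carbon bond, O3-C7 reaches half of its change at 59% of that stretch.

What remains is the product end of the stretch. There the ring is closed as drawn, and the same two distances and the energy are again what to read: at 99% of the stretch of the path in which the bonds change the electronic energy at B3LYP-D3(BJ)/def2-SVP in the gas phase is 35.6 kcal/mol below the complex of the two partners, with C2-C4 at 1.54 Å (bond order 0.98), O3-C7 at 1.46 Å (0.96).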